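`C[Si](C)(C)[C:7]1=[CH:8][C@@H:4](C)[S:1](=O)(=O)[CH2:3]1`

Two groups stand on or next to the atoms that react here. The ring as drawn has five atoms: S1, C3, C7, C8 and C4. S1 carries two oxygens and is bonded to both C3 and C4. A methyl group sits on C4, and C3 is a methylene carbon. The trimethylsilyl group sits on C7, which is the ring neighbour of C3 and is joined to C8 by the ring's double bond. The reaction as drawn is `C[Si](C)(C)[C:7]1=[CH:8][C@@H:4](C)[S:1](=O)(=O)[CH2:3]1>>C[Si](C)(C)[C:7](/[CH:8]=[CH:4]/C)=[CH2:3].O=[S:1]=O`. As drawn, from left to right, this step is a cheletropic loss of sulfur dioxide from a 3-sulfolene to a diene.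

Reading the two sides against each other, C4-S1 and C3-S1 break, and S1 leaves with its two oxygens. C4-C8 rises to a double bond, C7-C3 rises to a double bond, and C8-C7 drops to a single bond. The methyl group stays on C4, and the trimethylsilyl group stays on C7.

How high does this step stand above the ring, and how much does that number depend on the level at which the energy is taken? The saddle point and the minima on both sides were optimised at B3LYP-D3(BJ)/def2-SVP in gas phase. On those geometries, B3LYP/6-31G(d), ωB97X-D/6-311+G(d,p) and ωB97X-D/def2-TZVP enter as single points. What follows is electronic energy at B3LYP-D3(BJ)/def2-SVP in the gas phase wherever nothing else is named, with each barrier counted from the reactant at its lowest located minimum.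

What does each single point do to the barrier? Set against B3LYP-D3(BJ)/def2-SVP, B3LYP/6-31G(d)//B3LYP-D3(BJ)/def2-SVP raises the barrier, counted from the reactant at its lowest located minimum, by 3.2 kcal/mol, both in electronic energy in the gas phase. The two remaining levels carry one functional name and two basis sets. For the first of them, set against B3LYP-D3(BJ)/def2-SVP, ωB97X-D/6-311+G(d,p)//B3LYP-D3(BJ)/def2-SVP raises the barrier, counted from the reactant at its lowest located minimum, by 10.1 kcal/mol, both in electronic energy in the gas phase. For the second, set against B3LYP-D3(BJ)/def2-SVP, ωB97X-D/def2-TZVP//B3LYP-D3(BJ)/def2-SVP raises the barrier, counted from the reactant at its lowest located minimum, by 14.4 kcal/mol, both in electronic energy in the gas phase.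

What, then, are the barriers themselves? On the geometries optimised at B3LYP-D3(BJ)/def2-SVP, the saddle point's and those of the minima on both sides, the barrier in electronic energy above the reactant at its lowest located minimum in the gas phase comes to 18.8 kcal/mol at B3LYP-D3(BJ)/def2-SVP, 22.0 kcal/mol at B3LYP/6-31G(d), 29.0 kcal/mol at ωB97X-D/6-311+G(d,p) and 33.2 kcal/mol at ωB97X-D/def2-TZVP.

One further question concerns the two ends of the step: what energy separates the ring from the diene and sulfur dioxide as separate molecules? Beginning with the level of the geometries, the calculation finds an 11.1 kcal/mol reaction energy in electronic energy between the separate, relaxed molecules of the two sides at B3LYP-D3(BJ)/def2-SVP in the gas phase. Next comes a 7.4 kcal/mol reaction energy in electronic energy between the separate, relaxed molecules of the two sides at B3LYP/6-31G(d)//B3LYP-D3(BJ)/def2-SVP in the gas phase. The third value is a 15.6 kcal/mol reaction energy in electronic energy between the separate, relaxed molecules of the two sides at ωB97X-D/6-311+G(d,p)//B3LYP-D3(BJ)/def2-SVP in the gas phase. The remaining single point comes to a 19.7 kcal/mol reaction energy in electronic energy between the separate, relaxed molecules of the two sides at ωB97X-D/def2-TZVP//B3LYP-D3(BJ)/def2-SVP in the gas phase.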